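Given `n1cccc2C(c3nccs3)=[N:7][C@H:8](C(NC)=Nc12)c1cccs1.c1c2C([N:5]([O:3])C(c2ccc1)=O)=O>>n1c(C2=[N:7][C:8](c3cccs3)C(NC)=Nc3c2cccn3)scc1.[OH:3][N:5]1C(=O)c2ccccc2C1=O`, the forecaster reasoned that C8-H8 should be unusually weak. As drawn, the step is a hydrogen atom transfer to the phthalimide N-oxyl radical. On the left stand the substrate and the phthalimide oxyl, with H8 on C8 and an unpaired electron drawn on O3. On the right, the former H8 sits on O3. The forecaster saw the structures, the bonds that change, the method and the questions, and no number.

It reasoned that the radical left on C8 would spread over the thiophene, the amidine unit and the imine. It expected donor and acceptor groups to act together in that spread. The forecaster thought that the imide should make the oxyl a reactive, electrophilic partner. It expected a fairly strong new bond between H8 and O3 in the hydroxy imide. The electron-rich amidine and thiophene were thought to steady a polar transition state. The forecaster pictured partial positive charge on the substrate and partial negative charge on the oxyl oxygen. It assumed that the ring should hold the bond to H8 in overlap with the neighbouring pi systems, so that little reorganisation would be needed. The forecaster argued that some of this advantage should go in giving up the attractive contacts between the two reactants. It concluded that the barrier should stand clear of zero, since transfers between carbon and oxygen should carry an intrinsic cost.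

For the transition state, the forecaster reasoned that a clearly exothermic step should make it somewhat early. It pictured H8 slightly closer to C8 than a symmetric transfer would put it. It also reasoned that H8-O3 should be naturally shorter than C8-H8, so that the two distances should be close.

The barrier is the next question. The origin of both geometries and energies is OrbMol v2 (a neural network potential). The potential was fitted to ωB97M-V with def2-TZVPD. A small network taught on related steps at the potential's target DFT level corrected each electronic energy. The zero is the complex of the two partners, with gas-phase electronic energy. The step faces a barrier that comes to 19.5 kcal/mol. The blind guess of 9.0 kcal/mol for the barrier turned out 10.5 kcal/mol too low. It comes with a -10.9 kcal/mol reaction energy between the minima at either end, with the products together as one complex. The start is one located arrangement of the partners, in one conformer, which need not be the lowest.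

Now the bonds near the moving hydrogen. The ring of the substrate shows N7-C8 of length 1.46 Å in the path's first minimum, N7-C8 measuring 1.43 Å in the transition state and N7-C8 measuring 1.33 Å in the path's last minimum. On the oxyl side, the imide nitrogen and its oxygen give N5-O3 of length 1.25 Å at the path's reactant end, N5-O3 measuring 1.32 Å in the transition structure and N5-O3 measuring 1.36 Å at the path's product end.

C8-H8 is the bond that breaks. In the calculation it appears as C8-H8 measuring 1.09 Å at the reactant end of the path and C8-H8 measuring 1.28 Å at the transition state. The forecast of 1.25 Å for C8-H8 came out 0.03 Å too short.

H8-O3 is the bond that forms. The optimised structures have H8-O3 of length 0.97 Å at the product end and H8-O3 measuring 1.27 Å in the transition state. The forecast of 1.30 Å for H8-O3 ended up 0.03 Å too long. Electronic energies hold no zero-point energy, while a hydrogen moves in this step. A hydrogen bond that is not drawn joins a hydrogen on nitrogen that stays on its atom to a carbonyl oxygen (two bonds from N5) at the end.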